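`FC(F)(F)c1ccc(/[CH:5]=[CH:2]/[CH2:3][SiH3:4])cc1>>FC(F)(F)c1ccc([C@@H:5]([CH:2]=[CH2:3])[SiH3:4])cc1`

`CC(C)C/[CH:5]=[CH:2]/[CH2:3][SiH3:4]>>CC(C)C[C@@H:5]([CH:2]=[CH2:3])[SiH3:4]`

As drawn, from left to right, either reaction is a 1,3-silyl shift of an allylsilane.

Shared by the 4-(trifluoromethyl)phenyl member and the isobutyl member: a chain of three carbons, C3, C2 and C5, with a silyl group (Si4 with its three hydrogens) on the methylene carbon C3, and a trans double bond between C2 and C5. Both reactions make and break the same bonds: Si4-C5 forms and Si4-C3 breaks. C3-C2 rises to a double bond, and C2-C5 drops to a single bond. One group differs, and it sits on C5, an atom that gains a bond to silicon. In the 4-(trifluoromethyl)phenyl member, that group is a benzene ring attached to C5 through one ring carbon, with a trifluoromethyl group on the ring carbon para to it. In the isobutyl member, it is an isobutyl group, attached to C5 through its methylene carbon, and the next carbon out carries two methyl groups. Each product has a stereocentre at C5, which bears a hydrogen, the silyl group, the varied group and a vinyl group made of C2 and a terminal methylene carbon, C3.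

A barrier means, for both members, the height above the reactant at its lowest located minimum; each structure is the one optimised in the gas phase, and the solvent model is laid on it by a single point; the numbers compared are electronic energies at B3LYP-D3(BJ)/def2-SVP; no lower barrier is named where the two lie within 1.0 kcal/mol.

For the 4-(trifluoromethyl)phenyl member the barrier in the gas phase is 47.5 kcal/mol, for the isobutyl member it is 51.1 kcal/mol: the two lie 3.6 kcal/mol apart, and the 4-(trifluoromethyl)phenyl member has the lower barrier.

In a conductor-like polarizable continuum model of acetonitrile, the 4-(trifluoromethyl)phenyl member has a barrier of 46.4 kcal/mol and the isobutyl member one of 50.4 kcal/mol: the 4-(trifluoromethyl)phenyl member has the lower one, by 4.0 kcal/mol.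

Set against the gas phase, the conductor-like model of acetonitrile moves the 4-(trifluoromethyl)phenyl member's barrier by -1.1 kcal/mol and the isobutyl member's by -0.7 kcal/mol; the gap between the two, counted as the isobutyl member's barrier less the 4-(trifluoromethyl)phenyl member's, changes from +3.6 kcal/mol to +4.0 kcal/mol, by 0.4 kcal/mol.

Over 245 counted pairs, made of 186 reactions of this class, the median size of a barrier's move is 1.1 kcal/mol, that of a gap's move 0.3 kcal/mol; 0.9 kcal/mol or less holds for eight of ten gaps; the order that is called in the gas phase, in 158 pairs, stands in the conductor-like model of acetonitrile in 152, is turned round in none and is too close to call in 6; this pair is among those counted.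

Where a further pair of the class comes in, the gap in the conductor-like model of acetonitrile is usually found within 0.9 kcal/mol of the gap in the gas phase; the barriers themselves move at least twice as far: 1.1 kcal/mol in the median against 0.3 kcal/mol; these numbers leave aside how near the continuum model comes to the truth.

Here the gap moves by 0.4 kcal/mol and so lies within the 0.9 kcal/mol that eight of ten keep; and the order stands: the lower barrier is the 4-(trifluoromethyl)phenyl member's in the gas phase and in the conductor-like model of acetonitrile.

How often such an estimate holds was counted on some computed cases of the class; for further cases it may hold less often.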